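The forecaster could see the two drawn structures, the list of bonds that change, and the method to be used; it could see no energy, no length and no bond order. The reactant is `C/[N:4]=[C:9](/C)[CH2:8][CH:5]=O`, an open chain with an imine at N4 and C9, a methylene at C8 and a formyl carbon at C5. The product is `C[N:4]1[C@@:9](C)([CH:5]=O)[CH2:8]1`, in which N4, C9 and C8 make a three-membered ring and C9 carries the formyl group and a methyl group. Between the two pictures C8-C5 breaks, C9-C5 forms and C8-N4 forms. The double bond drawn for C9-N4 in the reactant drops to a single bond in the product. The four reacting atoms make a ring of four at the saddle point.

The forecaster pictured the formyl carbon bridging the two carbons at the saddle point while the methylene would lean toward nitrogen. It reasoned that such an arrangement should be badly angled, and that the main cost would be geometric. The forecaster thought the formyl group might help a little, and it thought the two methyl groups could do little for the barrier. On these grounds one would expect a barrier of the kind the forecaster linked to forced skeletal shifts without a catalyst. The forecaster judged the product to be somewhat less stable than the reactant, so it expected a late transition state. The two new bonds should then be well advanced in the forecaster's view, and it guessed both to be short of their final lengths.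

Now the geometry. At the saddle point the calculation gives lengths of 1.59 Å for C9-C5 and 2.08 Å for C8-N4 and 1.61 Å for C8-C5 at the transition state. For what follows, the bond orders are of Wiberg's kind, in the IAO basis and the charges are IAO charges, at B3LYP-D3(BJ)/def2-SVP on the data set's geometries. The calculation finds a C9-C5 bond order of 0.78 at the transition state and a C8-C5 bond order of 0.77, which is the bridging formyl carbon put into numbers. The ring closure to nitrogen shows a C8-N4 bond order of 0.42, and the imine bond shows a C9-N4 bond order of 1.35. On how far each has come: C9-C5 stands at 79% of its change in bond order, and C8-N4 stands at 39% of its change in bond order. For the bond that breaks, C8-C5 stands at 23% of its change in bond order. Over all of them, the three forming and breaking bonds have made 47% of their change in bond order on average.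

The next question is what this geometry costs. On the convention: energies are given in electronic energy at B3LYP-D3/TZVP in the gas phase, unless something else is named, and a barrier is counted from the reactant as the data set optimised it on its own. The energies are the RGD1 data set's own, at B3LYP-D3/TZVP; the set assigned the saddle point to this reaction with a trained classifier and reports no path followed from it at a DFT level; bond orders and charges are ours, at B3LYP-D3(BJ)/def2-SVP on the data set's geometries. For the forward step the calculation gives a barrier in electronic energy at B3LYP-D3/TZVP in the gas phase (above the reactant as the data set optimised it on its own) that comes to 93.4 kcal/mol. For the balance between the two sides it gives a reaction energy in electronic energy at B3LYP-D3/TZVP in the gas phase (between the molecules of the two sides, each as the data set optimised it on its own) that comes to 16.7 kcal/mol. For the way back, from the aziridine to the open chain, it gives a reverse barrier in electronic energy at B3LYP-D3/TZVP in the gas phase (above the product as the data set optimised it on its own) that comes to 76.7 kcal/mol.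

That leaves the verdicts, item by item. On the barrier: the blind forecast of 62.0 kcal/mol for the barrier in electronic energy at B3LYP-D3/TZVP in the gas phase (above the reactant as the data set optimised it on its own) lies 31.4 kcal/mol under the calculated value. On the new carbon-carbon bond: the blind forecast of 2.05 Å for C9-C5 at the transition state is 0.46 Å longer than the calculated value. On the new carbon-nitrogen bond: the forecast of 1.95 Å for C8-N4 is 0.13 Å shorter than the calculated value and counts as a hit. On the look of the saddle point: the blind forecast that the transition state would be late does not hold: the saddle point is central.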